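`CO/[CH:9]=[CH:8]/[CH:5]=[CH:6]/C.C[C:3]#[C:7]C#N>>CO[C@@H:9]1[CH:8]=[CH:5][C@H:6](C)[C:7](C#N)=[C:3]1C`

`COC/[CH:9]=[CH:8]/[CH:5]=[CH:6]/C.C[C:3]#[C:7]C#N>>COC[C@@H:9]1[CH:8]=[CH:5][C@H:6](C)[C:7](C#N)=[C:3]1C`

Taken from left to right as drawn, each of the two reactions is a Diels-Alder reaction with an alkyne as the dienophile.

The single change between the two structures is the group on C9: the methoxy member carries a methoxy group there, joined through its oxygen, and the methoxymethyl member carries a methoxymethyl group, joined through its methylene carbon. The left-hand side of each reaction holds two molecules. One is an open-chain diene with the double bonds C8-C9 and C6-C5, linked by the single bond C5-C8; the varied group stands on C9 at one end of the chain, and a methyl group stands on C6 at the other. The second molecule is the alkyne, with the triple bond C7-C3, a cyano group on C7 and a methyl group on C3. The right-hand side of each reaction is one molecule, a six-membered ring of C9, C8, C5, C6, C7 and C3. The bonds C6-C7 and C9-C3 form. C8-C9 drops to a single bond, and so does C6-C5. C5-C8 rises to a double bond. C7-C3, a triple bond on the left, is a double bond on the right. The varied group stands directly on C9 on both sides, an atom whose bonds change: at the end of the diene on the left, and on a ring carbon bonded to C3 and C8 on the right.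

Both reaction energies are defined alike: the difference between the separate, relaxed molecules of the two sides, with the left-hand side subtracted; at neither level is a structure relaxed again: reactants and products stand as optimised at B3LYP-D3(BJ)/def2-SVP; reaction energies are ranked with their signs, the more negative being the lower, and not ranked at 1.0 kcal/mol or less apart; gas phase and electronic energy are common to the four reaction energies.

At M06-2X/def2-TZVP the methoxy member shows a reaction energy of -53.9 kcal/mol, the methoxymethyl member one of -57.7 kcal/mol, so that the methoxymethyl member lies 3.8 kcal/mol lower.

For the reaction energy at ωB97M-V/def2-TZVP the calculation returns -58.4 kcal/mol for the methoxy member and -62.1 kcal/mol for the methoxymethyl member; the methoxymethyl member's reaction energy is the lower of the two, by 3.7 kcal/mol.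

The difference, the methoxymethyl member's reaction energy less the methoxy member's, is itself a reaction energy: that of a formal exchange, the methoxymethyl member's reaction run forwards and the methoxy member's run backwards.

The step from M06-2X/def2-TZVP to ωB97M-V/def2-TZVP changes the reaction energy of the methoxy member by -4.5 kcal/mol and that of the methoxymethyl member by -4.4 kcal/mol; the difference between the two changes by 0.1 kcal/mol, from -3.8 kcal/mol to -3.7 kcal/mol.

The count for this class covers 112 pairs built from 157 reactions: the median shift of a reaction energy is 3.9 kcal/mol in size, the median change of a difference 0.2 kcal/mol; eight in ten differences change by 0.5 kcal/mol or less; for the 89 pairs that can be ranked at M06-2X/def2-TZVP, the ranking at ωB97M-V/def2-TZVP is the same in 83, reversed in none and too close to call in 6; this pair was itself counted for the class.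

Given a further pair from this class, carry the difference at M06-2X/def2-TZVP over unchanged; eight times out of ten the difference at ωB97M-V/def2-TZVP lies within 0.5 kcal/mol of that; the lower member stays the lower in 83 of 89 pairs that can be ranked; a difference changes by 0.2 kcal/mol in the median, a reaction energy on its own shifts by 3.9 kcal/mol: at least twice as much; the 0.5 kcal/mol reflects how the differences scatter, not how accurate either level is.

This pair's own difference changes by 0.1 kcal/mol between the two settings, within the rule's 0.5 kcal/mol; the methoxymethyl member stays the lower member, at M06-2X/def2-TZVP and at ωB97M-V/def2-TZVP.

How often such an estimate holds was counted on some computed cases of the class; for further cases it may hold less often.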